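`CC[C:8](=[O:2])/[C:6]([N+](=O)[O-])=[C:9](/C)[O:3][SiH3:4]`

The silyl group sits on O3, and O3 is bonded to C9, which also carries a methyl group. C9 is double-bonded to C6, and C6 bears the nitro group. C6 is also bonded to C8, which carries an ethyl group and the carbonyl oxygen O2. The reaction as drawn is `CC[C:8](=[O:2])/[C:6]([N+](=O)[O-])=[C:9](/C)[O:3][SiH3:4]>>CC/[C:8]([O:2][SiH3:4])=[C:6](\[N+](=O)[O-])[C:9](C)=[O:3]`. The step drawn here, read from left to right, is a 1,5-shift of a silyl group between the two oxygens of a silyl enol ether of a 1,3-dicarbonyl compound.

What has to change in the bonds? The O2-Si4 bond forms and the O3-Si4 bond breaks. C8-C6 rises to a double bond and C9-O3 rises to a double bond. O2-C8 drops to a single bond, and C6-C9 drops to a single bond.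

How high should the climb be? From the structures one would expect O2 to attack silicon, with silicon becoming five-coordinate. The forecaster reasoned that no charge separation should develop and that silicon should readily accept a fifth ligand. It thought the nitro group should make both oxygens less nucleophilic toward silicon, and that the small silyl group should compensate. The forecaster expected a facile migration.

Where should the two ends lie relative to each other? The forecaster reasoned that reactant and product differ only in which alkyl group ends up on the enol carbon. It expected an ethyl-substituted enol double bond to be marginally more stabilized than a methyl-substituted one. The product should then lie very slightly below the reactant, in a step close to thermoneutral.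

How high is the climb in the calculation? Energies are given in electronic energy at ωB97M-V/def2-TZVP//B3LYP-D3(BJ)/def2-SVP in the gas phase, unless something else is named, and a barrier is counted from the reactant at its lowest located minimum. For this step the calculation finds a barrier of 4.7 kcal/mol in electronic energy above the reactant at its lowest located minimum at ωB97M-V/def2-TZVP//B3LYP-D3(BJ)/def2-SVP in the gas phase. The blind forecast of 13.0 kcal/mol for the barrier in electronic energy above the reactant at its lowest located minimum at ωB97M-V/def2-TZVP//B3LYP-D3(BJ)/def2-SVP in the gas phase was 8.3 kcal/mol too high.

Does the kind of energy move that number? Zero-point energy is the vibrational energy that a molecule keeps even in its lowest vibrational state. With that term included, the step has a barrier of 4.7 kcal/mol in electronic energy with zero-point energy above the reactant at its lowest located minimum at ωB97M-V/def2-TZVP//B3LYP-D3(BJ)/def2-SVP in the gas phase. Enthalpy comes next, with a barrier of 4.1 kcal/mol in enthalpy above the reactant at its lowest located minimum at ωB97M-V/def2-TZVP//B3LYP-D3(BJ)/def2-SVP in the gas phase. The harmonic treatment brings a barrier of 5.5 kcal/mol in free energy (harmonic, 1 atm) above the reactant at its lowest located minimum at ωB97M-V/def2-TZVP//B3LYP-D3(BJ)/def2-SVP in the gas phase. A separate treatment of the low modes leads to a barrier of 5.3 kcal/mol in free energy (low modes after Grimme, 1 atm) above the reactant at its lowest located minimum at ωB97M-V/def2-TZVP//B3LYP-D3(BJ)/def2-SVP in the gas phase. On the standard state, the harmonic treatment has a barrier of 5.5 kcal/mol in free energy (harmonic, 1 M) above the reactant at its lowest located minimum at ωB97M-V/def2-TZVP//B3LYP-D3(BJ)/def2-SVP in the gas phase. The low-mode treatment at that standard state has a barrier of 5.3 kcal/mol in free energy (low modes after Grimme, 1 M) above the reactant at its lowest located minimum at ωB97M-V/def2-TZVP//B3LYP-D3(BJ)/def2-SVP in the gas phase.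

Where does the step lead? The path ends on a 0.7 kcal/mol reaction energy in electronic energy between the minima at the two ends of the path at ωB97M-V/def2-TZVP//B3LYP-D3(BJ)/def2-SVP in the gas phase. The step carries a 0.7 kcal/mol reaction energy in electronic energy between the minima at the two ends of the path at B3LYP-D3(BJ)/def2-SVP in the gas phase. The step also has a -0.3 kcal/mol reaction energy in electronic energy between the separate, relaxed molecules of the two sides at ωB97M-V/def2-TZVP//B3LYP-D3(BJ)/def2-SVP in the gas phase. The blind forecast of -0.5 kcal/mol for the reaction energy in electronic energy between the separate, relaxed molecules of the two sides at ωB97M-V/def2-TZVP//B3LYP-D3(BJ)/def2-SVP in the gas phase was 0.2 kcal/mol too low, which counts as a hit.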